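Question: for the reaction `[H]/[N:3]=[CH:4]\N.C[CH:1]([NH2:6])[CH2:9]N>>[H]/[N:6]=[CH:1]\C.N[CH:4]([NH2:3])[CH2:9]N`, which bonds change, how high is the barrier, and where on the path does the transition state lie?

Answer: begin with the groups as drawn. In `C[CH:1]([NH2:6])[CH2:9]N`, C1 carries a methyl group, a hydrogen, the amine nitrogen N6 and the methylene carbon C9, and C9 in turn carries an amino group. N6 bears H6 and one further hydrogen. In `[H]/[N:3]=[CH:4]\N`, C4 carries a hydrogen and an amino group and is double-bonded to N3, and N3 bears one hydrogen.

Comparing the two sides of the reaction gives the bond changes. C4-C9 forms and N3-H6 forms, while C9-C1 breaks and H6-N6 breaks. C1-N6 rises to a double bond, as drawn in `[H]/[N:6]=[CH:1]\C`, and C4-N3 drops to a single bond, as drawn in `N[CH2:9][CH:4](N)[NH2:3]`. C9 thus passes from C1 to C4 with its amino group, and H6 passes from N6 to N3. The reacting atoms C4, C9, C1, N6, H6 and N3 form a ring of six atoms at the transition state.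

What should one expect from these structures alone? The forecaster reasoned that breaking a carbon-carbon bond in one closed-shell motion would be costly. It argued that carbon would bridge two partners with less ease than a hydrogen. The amino group on C9 and the methyl group on C1 were thought to help only a little. The forecaster concluded that the barrier would be that of a metathesis through carbon.

On the timing, the forecaster reasoned that moving H6 from N6 to N3 would be the cheap motion. It thought this transfer would make C4 strongly electrophilic and would leave N6 with a lone pair poised to push out C9. The forecaster inferred that N3-H6 would change before C9-C1. The saddle was expected to lie late, with the heavy-atom reorganisation dominating it. The forecaster pictured one transition state on a path in two stages, a proton transfer and then an alkyl transfer.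

Now the path itself. What follows is electronic energy at B3LYP-D3(BJ)/def2-SVP in the gas phase wherever nothing else is named, with each barrier counted from the complex of the two partners. By bond order is meant the Wiberg bond order in the IAO basis, by charge the IAO charge.

The atoms to watch on the climb are H6 and C9, the two that change partners. At 25% of the stretch of the path in which the bonds change the electronic energy at B3LYP-D3(BJ)/def2-SVP in the gas phase is 41.8 kcal/mol above the complex of the two partners, with C4-C9 at 2.74 Å (bond order 0.02), N3-H6 at 1.68 Å (0.14), C9-C1 at 2.07 Å (0.76), H6-N6 at 1.03 Å (0.78).

The next place to look is the summit of the profile, with the same bonds in view. Where does it lie? The transition state comes at 50% of the stretch of the path in which the bonds change. At 50% of the stretch of the path in which the bonds change the electronic energy at B3LYP-D3(BJ)/def2-SVP in the gas phase is 71.7 kcal/mol above the complex of the two partners, with C4-C9 at 2.52 Å (bond order 0.26), N3-H6 at 1.08 Å (0.69), C9-C1 at 2.45 Å (0.30), H6-N6 at 1.60 Å (0.21).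

How high is that summit? The calculation gives a barrier of 71.7 kcal/mol in electronic energy above the complex of the two partners at B3LYP-D3(BJ)/def2-SVP in the gas phase. Beside it stands a barrier of 78.7 kcal/mol in electronic energy above the complex of the two partners at ωB97M-V/def2-TZVP//B3LYP-D3(BJ)/def2-SVP in the gas phase. On the height of the saddle, the blind forecast of 52.0 kcal/mol for the barrier in electronic energy above the complex of the two partners at B3LYP-D3(BJ)/def2-SVP in the gas phase came out 19.7 kcal/mol too low. The blind forecast that the transition state would be late holds: judged by how far the bond changes have come, the transition state is late.

Do the bonds change together or one after the other? Along the path C9-C1 changes before C4-C9. Along the path C4-C9 lags behind N3-H6. Along the path H6-N6 and N3-H6 change together. In terms of progress, C4-C9 reaches half of its change at 62% of the stretch of the path in which the bonds change, and C9-C1 reaches half of its change at 41% of that stretch. The pair N3-H6 and C9-C1 remains: the blind forecast that N3-H6 would change before C9-C1 along the path stays open: the calculation does not settle it. The forecast that the path would run in two stages does not hold: the path has a single stage.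

Past the saddle, attention turns to C4-C9, the new bond at C9, and to the N-H bond at N3. At 75% of the stretch of the path in which the bonds change the electronic energy at B3LYP-D3(BJ)/def2-SVP in the gas phase is 55.8 kcal/mol above the complex of the two partners, with C4-C9 at 2.04 Å (bond order 0.71), N3-H6 at 1.02 Å (0.82), C9-C1 at 2.71 Å (0.04), H6-N6 at 1.80 Å (0.10). The point at 75% of that stretch is not the path's end: its energy stands 46.4 kcal/mol above the minimum at the product end of the path. The step has a reaction energy in electronic energy between the minima at the two ends of the path at B3LYP-D3(BJ)/def2-SVP in the gas phase that comes to 9.4 kcal/mol.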